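The question is how high the barriers are for the two orientations in which `COCN=[N+]=[N-]` can add to `C#CCC(F)(F)F`, and how the two transition states compare.

Both paths start from the same two molecules. The azide, `COC[N:3]=[N+:4]=[N-:7]`, has a chain of three nitrogens: N3 carries the methoxymethyl group, N4 stands in the middle and N7 is the terminal atom. The alkyne, `FC(F)(F)C[C:9]#[CH:2]`, has its triple bond between C9, which carries a methylene with the trifluoromethyl group on it, and C2, which carries hydrogen. Both paths make two new bonds, one at N3 and one at N7. Both end in a triazole, a ring of five atoms with three nitrogens and two carbons, and the methoxymethyl group stays on a ring nitrogen.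

The fork lies in which carbon meets which nitrogen. One way, the substituted carbon at substituted nitrogen path, is drawn `COC[N:3]=[N+:4]=[N-:7].FC(F)(F)C[C:9]#[CH:2]>>COC[n:3]1[n:4][n:7][cH:2][c:9]1CC(F)(F)F`. Here N3-C9 forms and N7-C2 forms, and the product `COC[n:3]1[n:4][n:7][cH:2][c:9]1CC(F)(F)F` has its side chain on the ring carbon bonded to N3. The other way, the substituted carbon at terminal nitrogen path, is drawn `COC[N:3]=[N+:4]=[N-:7].FC(F)(F)C[C:9]#[CH:2]>>COC[n:3]1[n:4][n:7][c:9](CC(F)(F)F)[cH:2]1`. Here N3-C2 forms and N7-C9 forms, and the product `COC[n:3]1[cH:2][c:9](CC(F)(F)F)[n:7][n:4]1` has its side chain on the ring carbon bonded to N7, with the ring hydrogen on the carbon bonded to N3.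

What is open can be put as questions. How far have the new bonds come at each transition state? How high is each barrier? Are the two new bonds of a path equally far along?

Bond orders are Wiberg bond orders in the IAO basis, at B3LYP-D3(BJ)/def2-SVP.

Take the path that joins N3 to C9 and N7 to C2. The calculation has its two forming bonds at 2.20 Å for N3-C9 and 2.17 Å for N7-C2 at the transition state of the substituted carbon at substituted nitrogen path. How far has each come in bond order? N3-C9 has made 21% of its change in bond order, and N7-C2 has made 23% of its change in bond order.

Now the path that joins N3 to C2 and N7 to C9. The optimised structure holds its forming bonds at 2.17 Å for N3-C2 and 2.21 Å for N7-C9 at the transition state of the substituted carbon at terminal nitrogen path. The same question applies to these two. N3-C2 has made 23% of its change in bond order, and N7-C9 has made 21% of its change in bond order.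

With both saddle points in hand, the next question is how high they stand. What follows is electronic energy at ωB97M-V/def2-TZVP on geometries from B3LYP-D3(BJ)/def2-SVP in the gas phase, with each barrier counted from the separated molecules, wherever nothing else is named. Set side by side, the barrier in electronic energy above the separated molecules at ωB97M-V/def2-TZVP//B3LYP-D3(BJ)/def2-SVP in the gas phase on the substituted carbon at substituted nitrogen path, 18.9 kcal/mol, and that on the substituted carbon at terminal nitrogen path, 18.2 kcal/mol, are about the same. How wide is the gap? The barrier in electronic energy above the separated molecules at ωB97M-V/def2-TZVP//B3LYP-D3(BJ)/def2-SVP in the gas phase of the substituted carbon at terminal nitrogen path and that of the substituted carbon at substituted nitrogen path lie 0.7 kcal/mol apart, which counts as about the same. For the verdict, the substituted carbon at terminal nitrogen path and the substituted carbon at substituted nitrogen path lie too close to name a winner.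

The two products come next. They have the same atoms and differ in where the side chain sits on the ring. For the whole reaction, the reaction energy in electronic energy between the separate, relaxed molecules of the two sides at ωB97M-V/def2-TZVP//B3LYP-D3(BJ)/def2-SVP in the gas phase on the substituted carbon at substituted nitrogen path, -76.1 kcal/mol, and that on the substituted carbon at terminal nitrogen path, -76.6 kcal/mol, are about the same.

Then the transition states themselves, one question at a time. Where on each path does the saddle point sit? The transition state is early in both paths. Are the two new bonds equally far along on the path that joins N3 to C9? N7-C2 and N3-C9 are about equally far along at the transition state of the substituted carbon at substituted nitrogen path. And on the other path? At the transition state of the substituted carbon at terminal nitrogen path, N3-C2 and N7-C9 are about equally far along. Which of the two contacts on that path is the longer one? N7-C9 at the transition state of the substituted carbon at terminal nitrogen path, 2.21 Å, is longer than N3-C2, 2.17 Å.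

Finally, how do the two barriers stand at the level used for the geometries? The barrier in electronic energy above the separated molecules at B3LYP-D3(BJ)/def2-SVP in the gas phase on the substituted carbon at substituted nitrogen path, 12.6 kcal/mol, and that on the substituted carbon at terminal nitrogen path, 12.7 kcal/mol, are about the same.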